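As drawn, the two reactions share one partner, `[H]/[N:6]=[CH:1]/[N:5]=[CH2:9]`, and differ in the other: `C[CH3:3]` in the methyl member and `[CH3:3]O` in the hydroxy member. In both, a new bond forms between the saturated carbon C3 and the methylene end C9, C3-H3 breaks and N6-H3 forms. Along the chain, N6-C1 drops to a single bond, C1-N5 rises to a double bond and C9-N5 drops to a single bond. Two bonds form and one breaks, and the reacting atoms make a ring of six atoms at the transition state. The one change is the group on C3, a methyl group in one member and a hydroxy group in the other. That group therefore stands directly on a reacting atom, the carbon that exchanges H3 for C9.

The forecaster reasoned that H3 would leave C3 with hydride-like character and that C3 would develop partial positive charge. An oxygen lone pair on C3 should donate into that centre, and the forecaster thought that a carbon-hydrogen bond next to oxygen would be intrinsically weaker. A methyl group should stabilize such a carbon only weakly. The forecaster expected the hydroxy member to have the lower barrier, by a moderate gap.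

What follows is electronic energy at ωB97M-V/def2-TZVP on geometries from B3LYP-D3(BJ)/def2-SVP in the gas phase wherever nothing else is named, with each barrier counted from the complex of the two partners. On the direction of the effect, the blind forecast that the hydroxy member would have the lower barrier does not hold: the barrier in electronic energy above the complex of the two partners at ωB97M-V/def2-TZVP//B3LYP-D3(BJ)/def2-SVP in the gas phase for the methyl member, 44.0 kcal/mol, is lower than that for the hydroxy member, 49.2 kcal/mol. The blind forecast of 5.0 kcal/mol for the gap by which the hydroxy member would lie below the other, both barriers taken in electronic energy above the complex of the two partners at ωB97M-V/def2-TZVP//B3LYP-D3(BJ)/def2-SVP in the gas phase, came out 10.2 kcal/mol too large. In the calculation, the barrier in electronic energy above the complex of the two partners at ωB97M-V/def2-TZVP//B3LYP-D3(BJ)/def2-SVP in the gas phase of the hydroxy member lies 5.2 kcal/mol above that of the methyl member.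

What do the two transition states look like? The group stands on C3. The bond to take up now is C3-H3, the one that breaks at that carbon. C3-H3 at the transition state of the methyl member, 1.41 Å, and that bond at the transition state of the hydroxy member, 1.39 Å, are about the same. For the bond that forms to H3, N6-H3 at the transition state of the methyl member, 1.29 Å, and that bond at the transition state of the hydroxy member, 1.28 Å, are about the same. For the new bond between C3 and C9, C9-C3 at the transition state of the methyl member, 2.31 Å, and C3-C9 at the transition state of the hydroxy member, 2.31 Å, are about the same.

Lengths give one view of these bonds, and bond orders give another. By bond order is meant the Wiberg bond order in the IAO basis, at B3LYP-D3(BJ)/def2-SVP. On that measure, the mean share of their change in bond order that the three forming and breaking bonds have made at the transition state of the methyl member, 47%, and that at the transition state of the hydroxy member, 48%, are about the same. As for how evenly the bonds change, the synchronicity at the transition state of the methyl member, 0.86, and that at the transition state of the hydroxy member, 0.84, are about the same. Each member's own bonds can also be set against one another. At the transition state of the methyl member, N6-H3 is further along than C9-C3, and C3-H3 is further along than C9-C3 at the transition state of the methyl member. At the transition state of the hydroxy member, N6-H3 is further along than C3-C9. Along the path, the transition state is central in both members.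

Where each step ends is the remaining question: the reaction energy in electronic energy between the minima at the two ends of the path at ωB97M-V/def2-TZVP//B3LYP-D3(BJ)/def2-SVP in the gas phase for the methyl member, -24.4 kcal/mol, is lower than that for the hydroxy member, -22.0 kcal/mol. For comparison, the methyl member has a 38.7 kcal/mol barrier in electronic energy above the complex of the two partners at B3LYP-D3(BJ)/def2-SVP in the gas phase for the methyl member. The hydroxy member has a 45.6 kcal/mol barrier in electronic energy above the complex of the two partners at B3LYP-D3(BJ)/def2-SVP in the gas phase for the hydroxy member.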